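`C[C:1]#[N+:5][N-:2]c1ccccc1.COC[C:8]#[CH:7]>>COC[c:8]1[n:2](-c2ccccc2)[n:5][c:1](C)[cH:7]1`

`C[C:1]#[N+:5][N-:2]c1ccccc1.CCO[C:8]#[CH:7]>>CCO[c:8]1[n:2](-c2ccccc2)[n:5][c:1](C)[cH:7]1`

One class holds both reactions shown: taken from left to right as drawn, either one is a 1,3-dipolar cycloaddition of a nitrile imine to an alkyne.

One change separates the two structures: the group on C8 is methoxymethyl in the methoxymethyl member and ethoxy in the ethoxy member.

Left-hand side of each: two molecules. One is the nitrile imine, shared by both members. C1 carries a methyl group and is triply bonded to N5, N5 is bonded to N2, and N2 carries a phenyl group. Formal charges: plus on N5, minus on N2. The other molecule is the alkyne, with C7 and C8 joined by a triple bond, a hydrogen on C7 and the varied group on C8.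

Right-hand side of each: one molecule, neutral as drawn, built on a five-membered ring with two adjacent nitrogens. Two bonds form, C1-C7 and N2-C8, and they close that ring. No bond is drawn as breaking. C1-N5 and C7-C8 are triple bonds on the left-hand side and double bonds of the ring on the right-hand side. The formal charges of N5 and N2 are gone.

Now the group. It stands on C8 on both sides, so it sits directly on an atom whose bonds change: on an alkyne carbon at the left, on a ring carbon at the right. In the ethoxy member the atom attached to C8 is the oxygen, with the ethyl group beyond it. In the methoxymethyl member the atom attached to C8 is a methylene carbon, the oxygen comes one bond out from there, and a methyl group ends the chain.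

A difference of 1.0 kcal/mol or less is too close to call; above that, the lower reaction energy is the more negative or less positive one; what is compared throughout is the reaction energy at B3LYP-D3(BJ)/def2-SVP in the gas phase; reactants and products keep the structures optimised at B3LYP-D3(BJ)/def2-SVP, where their harmonic frequencies are computed as well; both reaction energies are defined alike: the difference between the separate, relaxed molecules of the two sides, with the left-hand side subtracted; each free energy is that of ideal gases at 1 atm and 298.15 K; where two molecules become one, the free motion of two is traded for vibration in one, and the entropy so lost puts the reaction energy in free energy above the electronic one.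

The reaction energies in electronic energy are -109.7 kcal/mol (the methoxymethyl member) and -113.5 kcal/mol (the ethoxy member); the difference comes to 3.8 kcal/mol, and the lower value belongs to the ethoxy member.

In free energy, -88.9 kcal/mol is computed as the reaction energy of the methoxymethyl member, -93.3 kcal/mol as that of the ethoxy member: a difference of 4.4 kcal/mol, and the ethoxy member lies lower.

On paper, the ethoxy member's reaction forwards and the methoxymethyl member's backwards add up to an exchange, whose energy is the ethoxy member's reaction energy less the methoxymethyl member's.

On going from electronic energy to free energy the reaction energy of the methoxymethyl member shifts by +20.8 kcal/mol, the one of the ethoxy member by +20.2 kcal/mol; the difference between the two changes by 0.6 kcal/mol, from -3.8 kcal/mol to -4.4 kcal/mol.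

In this class, where 114 pairs of 136 reactions are counted, the median shift of a reaction energy is 19.5 kcal/mol in size, the median change of a difference 0.4 kcal/mol; eight in ten differences change by 1.0 kcal/mol or less; for the 87 pairs that can be ranked in electronic energy, the ranking in free energy is the same in 83, reversed in 1 and too close to call in 3; this pair was itself counted.

Looking ahead to the next pair of this class, the difference in electronic energy serves as the estimate in free energy, to within 1.0 kcal/mol eight times out of ten; the ranking is kept in 83 of 87 ranked pairs; single reaction energies are shifted at least twice as much, 19.5 kcal/mol against 0.4 kcal/mol in the median; the accuracy of the harmonic treatment is not what these counts test.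

In this pair the difference changes by 0.6 kcal/mol, within the rule's 1.0 kcal/mol; and the ethoxy member keeps the lower reaction energy from electronic energy to free energy.

How often such an estimate holds was counted on some computed cases of the class; for further cases it may hold less often.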